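In `C/[C:3]([CH3:9])=[C:6](\Oc1ccccc1)[CH:1]=[O:5]>>C[C:3](=[CH2:9])/[C:6](Oc1ccccc1)=[CH:1]\[OH:5]` the bonds to account for are H9-C9, which breaks, and H9-O5, which forms. C9 is a methyl carbon on C3 and O5 is the carbonyl oxygen on C1, so H9 has to pass from one end of the chain C9, C3, C6, C1, O5 to the other. The drawn structures also rearrange the bonds between those two ends: C3-C6 drops to a single bond, C9-C3 rises to a double bond, C6-C1 rises to a double bond and C1-O5 drops to a single bond. The phenoxy group on C6 and the second methyl group on C3 keep their bonds as drawn. The step drawn here, read from left to right, is a [1,5] sigmatropic shift of hydrogen from a methyl group, cis to the carbonyl group, to the oxygen of an enone or enal, giving a dienol.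

The saddle point and the minima on both sides were optimised at B3LYP-D3(BJ)/def2-SVP, in gas phase. Every other level here is a single point on those structures. How high does the barrier stand at each level, and how far apart do the numbers lie? What reaction energy does each level give? The level is B3LYP-D3(BJ)/def2-SVP in the gas phase and the energies are given in electronic energy, unless something else is named; a barrier is counted from the reactant at its lowest located minimum.

For the step as optimised, the calculation gives a 29.3 kcal/mol barrier at B3LYP-D3(BJ)/def2-SVP in the gas phase, in electronic energy, above the reactant at its lowest located minimum. The first single point comes to a 33.0 kcal/mol barrier at B3LYP-D3(BJ)/6-31G(d)//B3LYP-D3(BJ)/def2-SVP in the gas phase, in electronic energy, above the reactant at its lowest located minimum. With the functional kept and another basis set, the step carries a 30.1 kcal/mol barrier at B3LYP-D3(BJ)/def2-TZVP//B3LYP-D3(BJ)/def2-SVP in the gas phase, in electronic energy, above the reactant at its lowest located minimum. A different functional brings a 34.1 kcal/mol barrier at M06-2X/6-31G(d)//B3LYP-D3(BJ)/def2-SVP in the gas phase, in electronic energy, above the reactant at its lowest located minimum. The remaining single point yields a 32.0 kcal/mol barrier at ωB97X-D/6-311+G(d,p)//B3LYP-D3(BJ)/def2-SVP in the gas phase, in electronic energy, above the reactant at its lowest located minimum.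

Now the reaction energies, taken in the same sequence. The step as optimised carries a 12.5 kcal/mol reaction energy at B3LYP-D3(BJ)/def2-SVP in the gas phase, in electronic energy, between the reactant and the product, each at its lowest located minimum. The first single point shows a 16.5 kcal/mol reaction energy at B3LYP-D3(BJ)/6-31G(d)//B3LYP-D3(BJ)/def2-SVP in the gas phase, in electronic energy, between the reactant and the product, each at its lowest located minimum. The next one comes to an 11.5 kcal/mol reaction energy at B3LYP-D3(BJ)/def2-TZVP//B3LYP-D3(BJ)/def2-SVP in the gas phase, in electronic energy, between the reactant and the product, each at its lowest located minimum. The fourth level brings a 14.0 kcal/mol reaction energy at M06-2X/6-31G(d)//B3LYP-D3(BJ)/def2-SVP in the gas phase, in electronic energy, between the reactant and the product, each at its lowest located minimum. The fifth yields an 11.7 kcal/mol reaction energy at ωB97X-D/6-311+G(d,p)//B3LYP-D3(BJ)/def2-SVP in the gas phase, in electronic energy, between the reactant and the product, each at its lowest located minimum.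

What remains is the distance of each barrier from the one at the level of the geometry. From B3LYP-D3(BJ)/def2-SVP to B3LYP-D3(BJ)/6-31G(d)//B3LYP-D3(BJ)/def2-SVP the barrier, counted from the reactant at its lowest located minimum, rises by 3.7 kcal/mol; both barriers are in electronic energy in the gas phase. For the next basis set, from B3LYP-D3(BJ)/def2-SVP to B3LYP-D3(BJ)/def2-TZVP//B3LYP-D3(BJ)/def2-SVP the barrier, counted from the reactant at its lowest located minimum, moves by 0.8 kcal/mol, which counts as about the same; both barriers are in electronic energy in the gas phase. Turning to the two remaining levels, from B3LYP-D3(BJ)/def2-SVP to M06-2X/6-31G(d)//B3LYP-D3(BJ)/def2-SVP the barrier, counted from the reactant at its lowest located minimum, rises by 4.8 kcal/mol; both barriers are in electronic energy in the gas phase. Finally, from B3LYP-D3(BJ)/def2-SVP to ωB97X-D/6-311+G(d,p)//B3LYP-D3(BJ)/def2-SVP the barrier, counted from the reactant at its lowest located minimum, rises by 2.7 kcal/mol; both barriers are in electronic energy in the gas phase.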